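Which bonds change when this azide meets this alkene, and how high is the barrier of the step? Let us take it patiently, starting from the drawing: `C=CC[N:1]=[N+:9]=[N-:7].CN(C)[CH:2]=[CH2:6]>>C=CC[N:1]1[N:9]=[N:7][C@H:2](N(C)C)[CH2:6]1`. The step drawn here, read from left to right, is a 1,3-dipolar cycloaddition of an azide to an alkene.

Look at what sits on the reacting atoms. The azide is a chain of three nitrogens, N1, N9 and N7. N1 carries the allyl group, N9 in the middle carries the formal positive charge, and N7 at the outer end carries the formal negative charge and has no substituent. The alkene has two different ends. C2 carries a dimethylamino group and one hydrogen, while C6 is a methylene end with two hydrogens. Two bonds form: N1-C6 joins the allyl-bearing nitrogen to the methylene end, and N7-C2 joins the outer nitrogen to the carbon with the dimethylamino group. C6-C2 drops to a single bond, and N1-N9 drops to a single bond. The product carries no formal charges. It is a five-membered ring of three nitrogens and two carbons, with N9 and N7 joined by a double bond and a drawn stereocentre at C2.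

The level is B3LYP-D3(BJ)/def2-SVP throughout, and the kind of energy is electronic; barriers are heights above the separated molecules; no structure was relaxed in a solvent model: each such model acts on the gas-phase geometries as they are. This step's barrier stands at 18.0 kcal/mol in a conductor-like polarizable continuum model of acetonitrile and at 16.5 kcal/mol in the SMD (solvation model based on density) continuum model of acetonitrile: the change of model shifts the barrier by -1.5 kcal/mol. Looking at all 647 counted steps of this class, eight of ten shifts lie from -1.7 kcal/mol to -1.0 kcal/mol, around a median of -1.4 kcal/mol; this step is one of the counted; it lies within that span. If a further step of this class is in question, take 1.4 kcal/mol off the value in the conductor-like model of acetonitrile, and the result estimates that step's barrier in the SMD model of acetonitrile; the margin that goes with the estimate is 0.4 kcal/mol, the span's greatest distance from the median; that margin is on the change of model alone. Worked through for this step, 18.0 kcal/mol less 1.4 kcal/mol equals 16.6 kcal/mol, beside 16.5 kcal/mol computed in the SMD model of acetonitrile, and that leaves 0.1 kcal/mol, inside the margin; without the 1.4 kcal/mol of the rule the gap is 1.5 kcal/mol. On the same geometries the more reliable ωB97M-V/def2-TZVP puts this step's gas-phase barrier 7.5 kcal/mol higher than B3LYP-D3(BJ)/def2-SVP does.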